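I take the step as drawn: `[RhH2+:3]<-1<-2(<-[P:1](C)(CC[P:2]1(C)C)C)(<-[OH]C)<-[CH2:4]=[CH:5]2CSc1oc(-c2cccc(c2)N=C=S)nn1>>[RhH+:3]<-1(<-[OH]C)([C@H:5](CSc2nnc(o2)-c2cccc(c2)N=C=S)[CH3:4])<-[P:1](C)(C)CC[P:2]1(C)C`

I start at the far end, at the isothiocyanate group. A benzene ring carries it, and an oxadiazole ring sits meta to it on that benzene ring. From the oxadiazole I step onto a sulfur atom, then onto a methylene group, and I arrive at C5. C5 is doubly bonded to C4, the terminal carbon, and that pair sits side-on at the metal. OrbMol v2 (a neural network potential) yielded both geometries and energies. Now I read what the metal carries. In the starting complex Rh3 bears bis(dimethylphosphino)ethane and methanol. Besides these, Rh3 holds the alkene, H3 and a further hydride. The system is a singly charged cation, computed without a counterion.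

Then I look across to the product side of the drawing. There C5 sits on Rh3 as an alkyl carbon, and C4 has become a methyl group that carries the former H3. The further hydride, the methanol and the chelate ring all remain on the metal. The drawing shows an insertion of an alkene into one rhodium-hydrogen bond of a cationic dihydride. I name the atoms that move. C4-H3 forms while Rh3-H3 and Rh3-C4 turn into an agostic contact.

The drawing leaves questions open. Does the alkene have to turn before H3 can go? The alkene starts lined up with the bond from Rh3 to H3, so no turn is in the barrier. What becomes of H3 and C4 once the transfer is over? At the end H3 and C4 are held by Rh3 in an agostic contact that is not drawn.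

Now I follow the path. How far has H3 left the metal at the saddle? At the transition state Rh3-H3 comes to 1.63 Å; it is 1.58 Å in the first minimum and 1.87 Å in the second minimum. Does the metal let go of C4 along the way? Rh3-C4 is 2.27 Å in the first minimum, 2.25 Å in the transition state and 2.33 Å in the second minimum. Does the alkene bond still look like an alkene at the saddle? C5-C4 measures 1.42 Å in the transition state, against 1.37 Å in the first minimum and 1.50 Å in the second minimum. How does C5 settle on the metal? Rh3-C5 is 2.14 Å in the transition structure and 2.06 Å in the second minimum. What length does the new bond reach? In the second minimum C4-H3 stands at 1.18 Å. The saddle-point length of C4-H3 is left out, as the method fixes it less well. How do the phosphorus atoms answer? Rh3-P1 passes from 2.38 Å through 2.33 Å at the saddle to 2.24 Å. Rh3-P2 goes from 2.26 Å through 2.30 Å at the saddle to 2.35 Å.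

OrbMol v2 was fitted to ωB97M-V/def2-TZVPD, and a small network trained at this level on similar steps corrected its electronic energies. Now I turn to the energies. The scale is gas-phase electronic energy, from the starting form. I read a 4.7 kcal/mol barrier for this step. A single initial conformer underlies the barrier. Where does the step end up? The end lies at -0.7 kcal/mol against the start, which counts as level. Zero-point energy is not part of the electronic energies, and a hydrogen moves in this step. I also mark the edges of this picture. Forms with the ligands rearranged were not computed. The remaining steps of the cycle were left out.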